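`Brc1ccc([S@:2]([S:4][CH3:7])=[O:5])cc1>>[CH2:7]=[S:4].Brc1ccc([S:2][OH:5])cc1`

`CC[S@@:2](=[O:5])[S:4][CH3:7]>>CC[S:2][OH:5].[S:4]=[CH2:7]`

Read from left to right, both reactions drawn here are of one class: each is a syn elimination of a thiosulfinate over five centres, giving a thiocarbonyl compound and a sulfenic acid.

The 4-bromophenyl member and the ethyl member share one working end: a methyl group on S4, with S4 bonded to S2, and S2 carrying the oxygen O5. In each starting thiosulfinate, S2 bears three groups: O5, S4 and one carbon group. C7 is the methyl carbon, and H7 is one of its three hydrogens. The bond changes are the same in both members. H7-C7 breaks and H7-O5 forms, taking that hydrogen from the methyl carbon onto the oxygen. S4-S2 breaks, and the molecule comes apart in two pieces. C7-S4 rises to a double bond, and S2-O5 drops to a single bond. The one group that is changed is the carbon group on S2. In the 4-bromophenyl member it is a benzene ring joined to S2 through one ring carbon, with bromine on the ring carbon opposite. In the ethyl member it is a two-carbon chain joined to S2 through its methylene end. In both members this group sits directly on S2, an atom whose bond to S4 breaks. The products are thioformaldehyde, from C7 and S4, and a sulfenic acid in which S2 keeps the changed group and holds O5, with the former H7 on O5.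

Two barriers that lie 1.0 kcal/mol or less apart count as too close to call; the kind of energy and the medium stay the same throughout: electronic energy, in the gas phase; the two barriers have the same kind of zero: the reactant at its lowest located minimum; the geometries come from B3LYP-D3(BJ)/def2-SVP for both levels.

At B3LYP-D3(BJ)/def2-SVP one finds a barrier of 18.3 kcal/mol for the 4-bromophenyl member and of 17.5 kcal/mol for the ethyl member: 0.8 kcal/mol apart, and so too close to call.

The 4-bromophenyl member's barrier stands at 29.9 kcal/mol and the ethyl member's at 28.1 kcal/mol at ωB97M-V/def2-TZVP; between the two lies a gap of 1.8 kcal/mol, the ethyl member being the lower.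

With the change of level the 4-bromophenyl member's barrier moves by +11.6 kcal/mol and the ethyl member's by +10.6 kcal/mol; the gap between the two, counted as the ethyl member's barrier less the 4-bromophenyl member's, changes from -0.8 kcal/mol to -1.8 kcal/mol, by 1.0 kcal/mol.

Taking the counted pairs of the class together, 87 pairs of 71 reactions, barriers move by 11.2 kcal/mol in the median, gaps by 0.7 kcal/mol, each taken without its sign; in eight of ten pairs the gap moves by 1.3 kcal/mol at most; of the 39 pairs whose gap is called at B3LYP-D3(BJ)/def2-SVP, the order at ωB97M-V/def2-TZVP is the same in 30, the reverse in 1 and too close to call in 8; the class's count takes in this pair too.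

As for a further pair of this class, the estimate of the gap at ωB97M-V/def2-TZVP is the gap at B3LYP-D3(BJ)/def2-SVP, to within 1.3 kcal/mol in eight cases of ten; the barriers themselves move at least twice as far: 11.2 kcal/mol in the median against 0.7 kcal/mol; these numbers leave aside how near either level comes to the truth.

Worked on this pair: a move of 1.0 kcal/mol, within the allowance of 1.3 kcal/mol; the order of the two is too close to call at B3LYP-D3(BJ)/def2-SVP and called at ωB97M-V/def2-TZVP, with the ethyl member the lower.

How often such an estimate holds was counted on some computed cases of the class; for further cases it may hold less often.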